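Exam question: for the step `CC(=O)OC[C@@H]1[C@@H](C)[C@@H:5]2[CH:3]=[CH:6][C@H:9]1[C:7](=O)[O:2]2>>O=[C:7]=[O:2].CC(=O)OC[C@@H]1[C@@H](C)[CH:5]=[CH:3][CH:6]=[CH:9]1`, which bonds change, in what order, where does the transition state lie and how high is the barrier?

The carbon ring of the reactant has six members. C5 carries O2 and stands next to the ring carbon with the methyl group. C9 carries the carbonyl carbon C7 and stands next to the ring carbon with the acetoxymethyl group. C7 and O2 are bonded to each other, and this pair bridges C5 and C9. The remaining link between C5 and C9 runs through C3 and C6, which share the ring double bond.

Two bonds break: C5-O2 and C9-C7. The atoms C7 and O2 leave as `O=[C:7]=[O:2]`, and the ring remains as `CC(=O)OC[C@H]1[CH:9]=[CH:6][CH:3]=[CH:5][C@@H]1C`. In the drawing, C3-C5 and C9-C6 rise to double bonds, C6-C3 drops to a single bond and O2-C7 rises to a double bond. As drawn, from left to right, this step is a retro-Diels-Alder loss of carbon dioxide from the bicyclic adduct of a 2-pyrone and an alkene.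

From the structures one would expect the two breaking bonds to behave differently. The forecaster reasoned that C5-O2 would go first, since carbon-oxygen heterolysis should be the easier motion. The forecaster pictured a cation-like carbon at C5 stabilized by the developing diene. C9-C7 would then follow as the carbon dioxide fragment became linear. The forecaster judged the step strongly exothermic, so the transition state should come early. A single transition state and one concerted motion were expected despite the uneven breaking of the bonds. The forecaster reasoned that the substituents on the saturated part of the ring would exert little electronic influence on the barrier.

For the energies, barriers are counted from the minimum at the reactant end of the path; unless something else is named they are given in electronic energy, in the gas phase, at B3LYP-D3(BJ)/def2-SVP. For the bonds, bond orders are Wiberg bond orders in the IAO basis and charges are IAO charges.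

Where does the transition state lie? The transition state comes at 52% of the stretch of the path in which the bonds change. Look at C9-C7 and C5-O2 there: at 52% of the stretch of the path in which the bonds change the electronic energy at B3LYP-D3(BJ)/def2-SVP in the gas phase is 31.5 kcal/mol above the minimum at the reactant end of the path, with C9-C7 at 1.78 Å (bond order 0.59), C5-O2 at 2.22 Å (0.25). The blind forecast that the transition state would be early does not hold: the two breaking bonds have made 55% of their change in bond order at the transition state, on average: by that measure (under 40% early, over 60% late) it is central; where it lies on the way, in per cent of the stretch, is another measure.

Do C5-O2 and C9-C7 change together or one after the other? The blind forecast that C5-O2 would change before C9-C7 along the path holds: along the path C9-C7 lags behind C5-O2. Taken bond by bond, C5-O2 is half changed at 38% of the stretch of the path in which the bonds change, while C9-C7 is half changed at 60% of that stretch. As for the shape of the path, the blind forecast that the path would run in one stage holds: along the path the bonds change in one stage.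

How high is the barrier? The climb comes out as a barrier of 38.2 kcal/mol in electronic energy above the minimum at the reactant end of the path at ωB97M-V/def2-TZVP//B3LYP-D3(BJ)/def2-SVP in the gas phase, and beside it stands a barrier of 31.5 kcal/mol in electronic energy above the minimum at the reactant end of the path at B3LYP-D3(BJ)/def2-SVP in the gas phase. The blind forecast of 32.0 kcal/mol for the barrier in electronic energy above the minimum at the reactant end of the path at B3LYP-D3(BJ)/def2-SVP in the gas phase came out 0.5 kcal/mol too high, which counts as a hit.

Then look again at C5-O2 and C9-C7: at 96% of the stretch of the path in which the bonds change the electronic energy at B3LYP-D3(BJ)/def2-SVP in the gas phase is 14.1 kcal/mol above the minimum at the reactant end of the path, with C9-C7 at 2.33 Å (bond order 0.10), C5-O2 at 2.51 Å (0.02). At 96% of that stretch the path is not yet at its end: the energy there lies 20.0 kcal/mol above the minimum at the product end of the path. The whole step has a reaction energy in electronic energy between the minima at the two ends of the path at B3LYP-D3(BJ)/def2-SVP in the gas phase that comes to -5.9 kcal/mol.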